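Let us put the step on the board: `C[C:4](=[S:5])[O:1][c:6]1ccccc1-c1ccccc1Cl>>C[C:4]([S:5][c:6]1ccccc1-c1ccccc1Cl)=[O:1]`. C4 carries a methyl group, a double bond to S5 and a single bond to O1. O1 links C4 to C6, a carbon of a benzene ring. The ring carbon next to C6 bears a second benzene ring, and that second ring has a chlorine on the carbon next to its point of attachment.

The step drawn here, read from left to right, is a 1,3 shift of an aryl group from oxygen to sulfur in O-aryl thiono compounds.

Reading the two sides against each other, we see that C6-S5 forms and C6-O1 breaks. O1-C4 rises to a double bond, and C4-S5 drops to a single bond. On the left, S5 and C6 are joined only through C4 and O1, so the sulfur has to reach across that chain to the ring carbon. The aryl group that travels takes the second ring and its chlorine along with it.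

One convention for all that comes: by bond order is meant the Wiberg bond order in the IAO basis, by charge the IAO charge, at B3LYP-D3(BJ)/def2-SVP.

So we have several questions to work through. How long are the two bonds at C6 at the saddle point? How far has each one come? Where does that point lie between reactant and product? What happens around C4, and to the charges on the atoms that trade places at C6? How high is the climb?

We start with the bond that has to break, and in the reactant we find a C6-O1 distance of 1.39 Å at the reactant end of the path. The optimised transition state has lengths of 2.30 Å for C6-S5 and 1.88 Å for C6-O1 at the transition state. For the new bond, the end point to hold against this is a C6-S5 distance of 1.78 Å at the product end of the path.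

How far has each bond come? The same structure carries a C6-S5 bond order of 0.53 at the transition state and a C6-O1 bond order of 0.43. C6-S5 stands at 52% of its change in bond order, and C6-O1 stands at 55% of its change in bond order. Does one of the two stand apart from the other? At the transition state, C6-O1 and C6-S5 are about equally far along.

Where does this point lie on the way across? The two forming and breaking bonds have made 54% of their change in bond order on average at the transition state, and the saddle point is central. Does the path pause anywhere between its two ends? The path has a single stage.

Now we turn to C4, which keeps its place. The drawing has the double bond passing from S5 to O1, so we ask what the two bonds look like in between. At the transition state the calculation has an O1-C4 bond order of 1.47 at the transition state and a C4-S5 bond order of 1.39.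

What about the charges on the atom that departs from C6 and the atom that arrives there? For the departing oxygen we have O1 with a charge of -0.29 e at the reactant end of the path and O1 with a charge of -0.36 e at the transition state. For the arriving sulfur we have S5 with a charge of -0.13 e at the reactant end of the path and S5 with a charge of -0.03 e at the transition state.

That leaves the energy. The level is ωB97M-V/def2-TZVP//B3LYP-D3(BJ)/def2-SVP in the gas phase, the energies are given in free energy (low modes after Grimme, 1 atm) and a barrier is counted from the reactant at its lowest located minimum, unless something else is named.

How high is the climb? The calculation arrives at a barrier that comes to 42.0 kcal/mol in free energy (low modes after Grimme, 1 atm) above the reactant at its lowest located minimum at ωB97M-V/def2-TZVP//B3LYP-D3(BJ)/def2-SVP in the gas phase.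

And where does the step end? Its end comes out with a reaction energy that comes to -13.0 kcal/mol in free energy (low modes after Grimme, 1 atm) between the reactant and the product, each at its lowest located minimum at ωB97M-V/def2-TZVP//B3LYP-D3(BJ)/def2-SVP in the gas phase.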